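`[BH3-:8][NH3+:7].Brc1ccc([C:6](C2CC2)=[O:9])cc1`

Start at the carbonyl carbon C6: it carries a cyclopropyl group on one side and a para-bromophenyl group on the other, with O9 double-bonded to it. In the other molecule B8 and N7 share a bond; B8 bears three hydrogens and a formal minus charge, N7 three hydrogens and a formal plus charge, and the molecule is neutral overall. As drawn: `[BH3-:8][NH3+:7].Brc1ccc([C:6](C2CC2)=[O:9])cc1>>[BH2:8][NH2:7].Brc1ccc([C@@H:6](C2CC2)[OH:9])cc1`. The step drawn here, read from left to right, is a transfer of two hydrogens from an amine borane to a carbonyl group.

Keep the labels straight. Of the three hydrogens on N7, the one that moves is called H7; of the three on B8, it is H8. The other two on each of these atoms stay where they are. The ketone has two rings, a three-membered carbon ring and a six-membered benzene ring with bromine opposite the carbonyl-bearing position. Neither ring has a bond on the list of changes, and the bromine stays on its ring as well.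

Now the bonds. B8-H8 breaks and H8-C6 forms, so the hydrogen from boron ends up on carbon. H7-N7 breaks and H7-O9 forms, so the hydrogen from nitrogen ends up on oxygen. C6-O9 drops to a single bond. That makes two bonds formed and two broken, all in the same step.

New in the alcohol: C6 now bears four different groups, namely the former H8, the hydroxyl group of O9 and the former H7, the cyclopropyl group and the bromophenyl group, and it is drawn as one stereoisomer. New in the other product: B8 and N7 each bear two hydrogens and no formal charge.

On geometries from B3LYP-D3(BJ)/def2-SVP throughout: electronic energies in the gas phase, with barriers from the separated molecules. This step's barrier reads 9.5 kcal/mol at B3LYP/def2-SVP and 3.3 kcal/mol at B3LYP-D3(BJ)/def2-SVP, a move by -6.2 kcal/mol. Eight of ten of the 41 steps of its class computed alike show a move between -6.4 kcal/mol and -4.8 kcal/mol, with a median of -5.6 kcal/mol: this step lies inside that span. The barrier at B3LYP/def2-SVP with the class's median added came within 0.8 kcal/mol of the barrier at B3LYP-D3(BJ)/def2-SVP in eight of ten or more of these steps: allow for as much on a next step of the class. For this step the sum is 3.9 kcal/mol and the barrier at B3LYP-D3(BJ)/def2-SVP 3.3 kcal/mol: 0.6 kcal/mol apart, within the allowance; with nothing added the two barriers lie 6.2 kcal/mol apart; this step is itself among the 41 steps counted.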